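Here is the step the forecaster saw: `C[Si](C)(C)O[C@H:9]1[C:6](C)=[C:8](C)[C:5]1=O>>C[Si](C)(C)O/[CH:9]=[C:6](/C)[C:8](C)=[C:5]=O`. The forecaster thought that this ring would open on heating. I stop there and read the drawing myself. The molecule on the left has a four-membered ring. Its atoms, in order around the ring, are C5, C9, C6 and C8. C5 carries the carbonyl oxygen. C9 carries a hydrogen and the trimethylsiloxy group. C6 and C8 each carry a methyl group, and they share the ring double bond. Now the right side. The ring is gone. C5-C9 breaks. C5-C8 rises to a double bond, so C5 ends as the central carbon of a ketene. C6-C9 rises to a double bond. C8-C6 drops to a single bond. The siloxy group stays on C9. I commit to that bookkeeping: one bond breaks, and three change order.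

The step drawn here, read from left to right, is an electrocyclic ring opening of a cyclobutenone to a vinylketene.

Now I follow the forecast, step by step. The forecaster reasoned that four electrons would be involved and that the two ends would turn in the same sense. It reasoned, mistakenly, that the oxygen on C9 would turn outward, away from C5; the drawn product has that oxygen cis to C8, so in this step it turns inward. From that premise, the forecaster argued that a lone pair on an outward oxygen would mix with the antibonding orbital of the breaking bond. That mixing should stabilise the transition state. The forecaster concluded that the barrier would sit below that of a bare cyclobutenone. The forecaster guessed a figure for that barrier. The forecaster expected a strongly exothermic opening with a conjugated product. Such a reaction should reach its transition state soon along the stretching bond. The forecaster pictured C5-C9 as stretched but still present at that point, and it guessed a single length. The forecaster concluded that the transition state would be central.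

How high is the climb? Barriers are counted from the reactant at its lowest located minimum; unless something else is named they are given in electronic energy, in the gas phase, at ωB97M-V/def2-TZVP//B3LYP-D3(BJ)/def2-SVP. I check the medium. Going from the gas phase to a conductor-like polarizable continuum model of acetonitrile at B3LYP-D3(BJ)/def2-SVP, in electronic energy, moves the barrier, counted from the reactant at its lowest located minimum, by 0.6 kcal/mol, which counts as about the same. Going from the gas phase to a conductor-like polarizable continuum model of toluene at B3LYP-D3(BJ)/def2-SVP, in electronic energy, moves the barrier, counted from the reactant at its lowest located minimum, by 0.3 kcal/mol, which counts as about the same. Now the choice of method. Keeping the structures of the saddle point and of the minima on both sides as B3LYP-D3(BJ)/def2-SVP gave them, the barrier in electronic energy above the reactant at its lowest located minimum in the gas phase is 36.9 kcal/mol at B3LYP-D3(BJ)/def2-SVP, 37.2 kcal/mol at B3LYP-D3(BJ)/6-31G(d), 35.6 kcal/mol at B3LYP-D3(BJ)/def2-TZVP, 39.9 kcal/mol at PBE0-D3(BJ)/def2-SVP and 40.4 kcal/mol at ωB97M-V/def2-TZVP. The blind forecast of 24.0 kcal/mol for the barrier in electronic energy above the reactant at its lowest located minimum at ωB97M-V/def2-TZVP//B3LYP-D3(BJ)/def2-SVP in the gas phase was 16.4 kcal/mol too low.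

I also want the far end of the step. For the step as drawn, the calculation has a 3.9 kcal/mol reaction energy in electronic energy between the separate, relaxed molecules of the two sides at ωB97M-V/def2-TZVP//B3LYP-D3(BJ)/def2-SVP in the gas phase. At this level the step is uphill, so the guess of a strongly exothermic opening does not hold.

Next I go to the geometry. C5-C9 is the bond to watch. I begin with C5-C9 measuring 1.57 Å at the reactant end of the path. Then comes C5-C9 measuring 2.12 Å at the transition state. The forecast of 2.10 Å for C5-C9 was 0.02 Å too short, which counts as a hit.

Now the electrons. Charges are IAO charges and bond orders are Wiberg bond orders in the IAO basis, at B3LYP-D3(BJ)/def2-SVP. I take the two ends of the breaking bond in turn. I note C5 with a charge of 0.34 e at the reactant end of the path and C5 with a charge of 0.35 e at the transition state. I note C9 with a charge of 0.05 e at the reactant end of the path and C9 with a charge of -0.01 e at the transition state.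

What does the route look like? The path has a single stage. The computed saddle point has a C5-C9 bond order of 0.40 at the transition state. Beside it I set a C5-C8 bond order of 1.36, a C6-C9 bond order of 1.29 and a C8-C6 bond order of 1.31. C5-C9 has made 59% of its change in bond order. The blind forecast that the transition state would be central holds: the saddle point is central.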